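`C[C:4](O)=[O:2].C/[CH:5]=[CH:7]/O`

A methyl group and a hydroxyl group sit on the carbonyl carbon C4 of acetic acid, `C[C:4](O)=[O:2]`, whose carbonyl oxygen is O2; in the enol `C/[CH:5]=[CH:7]/O`, the double bond between C5 and C7 has a methyl group and a hydrogen on C5 and a hydroxyl group and a hydrogen on C7, with the methyl and hydroxyl groups trans as drawn. The reaction as drawn is `C[C:4](O)=[O:2].C/[CH:5]=[CH:7]/O>>C[C@@:4]1(O)[O:2][C@H:7](O)[C@H:5]1C`. This step is classed by the bonds that change in it: a carbon-carbon bond forms, a carbon-oxygen bond forms, a carbon-carbon double bond becomes a single bond and a carbon-oxygen double bond becomes a single bond; the other members are steps that start from two molecules, taken from a public data set and computed anew, that share this pattern. The class takes in which changing bonds share an atom and leaves out all else in a structure; in size the members go up to 10 non-hydrogen atoms. The two molecules combine with no atom lost. The new bond C4-C5 forms between the carbonyl carbon of the acid and the methyl-bearing carbon of the enol. The new bond O2-C7 forms between the carbonyl oxygen and the hydroxyl-bearing carbon of the enol. C7-C5 drops to a single bond, and C4-O2 drops to a single bond. At the saddle point the reacting atoms form a ring of four atoms. The product is an oxetane, a four-membered ring of O2, C4, C5 and C7, drawn with defined configuration at its three ring carbons: C4 now bears the ring oxygen, a methyl group and a hydroxyl group; C7 bears the ring oxygen, a hydroxyl group and a hydrogen; C5 bears a methyl group and a hydrogen between them. On geometries from B3LYP-D3(BJ)/def2-SVP throughout: electronic energies in the gas phase, with barriers from the separated molecules. This step's barrier is 51.4 kcal/mol at M06-2X/def2-TZVP and 49.8 kcal/mol at ωB97M-V/def2-TZVP: it moves by -1.6 kcal/mol. Of its class 193 steps are computed alike: for them that move has a median of -1.5 kcal/mol, and eight of ten lie between -2.3 kcal/mol and -0.9 kcal/mol: this step lies inside that span. For a next step of this class computed alike, add the class's median to its barrier at M06-2X/def2-TZVP and allow 0.8 kcal/mol either way for the barrier at ωB97M-V/def2-TZVP: it held in eight of ten or more of these steps. Left as it stands, this step's 51.4 kcal/mol at M06-2X/def2-TZVP lies 1.6 kcal/mol from its barrier at ωB97M-V/def2-TZVP; the sum with the median, 49.9 kcal/mol, is 0.1 kcal/mol off, within the allowance. This step belongs to the 193 steps counted.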